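Student: In the step `C[C@@H]1[C@@H](C=O)[C@H:3]2[CH:4]=[N:5][C@:6]1(c1ccccc1)[N:1]=[N:8]2>>C[C@@H]1[C@@H](C=O)[CH:3]=[CH:4][N:5]=[C:6]1c1ccccc1.[N:8]#[N:1]`, what actually happens to the two nitrogen atoms N1 and N8?

Tutor: Let us begin with the bonds that have to be made and broken. C6-N1 breaks and N8-C3 breaks, and the drawing shows no new bond between atoms that were apart. Look at the atoms around them. C6 carries the phenyl group and is joined to N1, to N5 and to the ring carbon with the methyl group. C3 carries a hydrogen and is joined to N8, to C4 and to the ring carbon with the formyl group. N1 and N8 span C3 and C6 as a bridge of two atoms, C4 and N5 form a second bridge, and the two carbons with the methyl and formyl groups form a third. In the product as drawn, N1-N8 rises to a triple bond, C3-C4 rises to a double bond, C6-N5 rises to a double bond, and C4-N5 drops to a single bond. The product keeps a six-membered ring with one nitrogen atom in it, and beside it stands `N#N`.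

As drawn, from left to right, this step is a retro-Diels-Alder loss of dinitrogen from the bicyclic adduct of an azine and an alkene.

What the drawing leaves open is the path itself. For the path, the level is B3LYP-D3(BJ)/def2-SVP in the gas phase and the energies are given in electronic energy, unless something else is named; a barrier is counted from the minimum at the reactant end of the path. For how far a bond has changed, bond orders are Wiberg bond orders in the IAO basis.

Now watch C6-N1 and N8-C3: at 25% of the stretch of the path in which the bonds change the electronic energy at B3LYP-D3(BJ)/def2-SVP in the gas phase is 7.0 kcal/mol above the minimum at the reactant end of the path, with C6-N1 at 1.79 Å (bond order 0.59), N8-C3 at 1.82 Å (0.59). Where does the transition state lie? The transition state comes at 26% of the stretch of the path in which the bonds change. How high is the barrier? The path has a barrier in electronic energy above the minimum at the reactant end of the path at B3LYP-D3(BJ)/def2-SVP in the gas phase that comes to 7.0 kcal/mol. Beside it stands a barrier in electronic energy above the minimum at the reactant end of the path at ωB97M-V/def2-TZVP//B3LYP-D3(BJ)/def2-SVP in the gas phase that comes to 10.4 kcal/mol.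

Do C6-N1 and N8-C3 change together or one after the other? Along the path N8-C3 and C6-N1 change together. Along the path the bonds change in one stage. At what point of the path does each of the two reach the middle of its change? C6-N1 reaches half of its change at 34% of the stretch of the path in which the bonds change, and N8-C3 reaches half of its change at 33% of that stretch. And how do the two stand at the transition state? N8-C3 and C6-N1 are about equally far along at the transition state. How far have they come there in bond order? The two breaking bonds have made 38% of their change in bond order at the transition state, on average: by that measure (under 40% early, over 60% late) it is early; where it lies on the way, in per cent of the stretch, is another measure.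

Then look again at C6-N1 and N8-C3: at 74% of the stretch of the path in which the bonds change the electronic energy at B3LYP-D3(BJ)/def2-SVP in the gas phase is 12.8 kcal/mol below the minimum at the reactant end of the path, with C6-N1 at 2.27 Å (bond order 0.11), N8-C3 at 2.33 Å (0.11). The point at 74% of that stretch is not the path's end: its energy stands 19.8 kcal/mol above the minimum at the product end of the path. The step has a reaction energy in electronic energy between the minima at the two ends of the path at B3LYP-D3(BJ)/def2-SVP in the gas phase that comes to -32.6 kcal/mol.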